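`CO[C:4](=[O:2])[N-:1][N+:6]#[C:5]c1ccc(C(F)(F)F)cc1>>CO[c:4]1[o:2][c:5](-c2ccc(C(F)(F)F)cc2)[n:6][n:1]1`

`CO[C:4](=[O:2])[N-:1][N+:6]#[C:5]c1cccc(Cl)c1>>CO[c:4]1[o:2][c:5](-c2cccc(Cl)c2)[n:6][n:1]1`

The two reactions shown share their class: either one, taken from left to right as drawn, is a ring closure of an N-acyl nitrile imine to a 1,3,4-oxadiazole.

Same in both: the chain that reacts. C4 carries O2 and a methoxy group and is bonded to N1, N1 is bonded to N6, and N6 is bonded to C5, with a formal negative charge on N1 and a formal positive charge on N6. That open chain is the whole left-hand side of each reaction: one molecule in, one molecule out. The right-hand side is one neutral five-membered ring.

New on the right, for both members: the bond C5-O2, which closes the ring. No connection between atoms is gone; what is gone is bond type. Writing the ring with localised double bonds, N1-C4 rises to a double bond and C4-O2 drops to a single bond. C5-N6 is triple on the left and double on the right.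

The one changed group is the aryl group on C5. In the 4-(trifluoromethyl)phenyl member, a trifluoromethyl group stands on the phenyl ring, opposite the ring carbon bonded to C5. In the 3-chlorophenyl member, a chlorine atom stands on the phenyl ring, with one ring carbon between its own ring carbon and the ring carbon bonded to C5. On both sides of each reaction the aryl group sits directly on C5, an atom whose bonds change, and the trifluoromethyl group or chlorine atom sits further off, on that aryl ring.

Neither kind of energy has structures of its own: structures and harmonic frequencies are those of B3LYP-D3(BJ)/def2-SVP; neither the level nor the medium changes: each number is a reaction energy at B3LYP-D3(BJ)/def2-SVP in the gas phase; which member has the lower, that is the more negative, reaction energy is said only for differences above 1.0 kcal/mol; both reaction energies are defined alike: the difference between the reactant and the product, each at its lowest located minimum, with the left-hand side subtracted; in the free energies the temperature is 298.15 K and each molecule is an ideal gas at 1 atm.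

For the reaction energy in electronic energy the calculation returns -24.8 kcal/mol for the 4-(trifluoromethyl)phenyl member and -22.6 kcal/mol for the 3-chlorophenyl member: the 4-(trifluoromethyl)phenyl member is lower in reaction energy by 2.2 kcal/mol.

In free energy the reaction energy of the 4-(trifluoromethyl)phenyl member is -21.0 kcal/mol and that of the 3-chlorophenyl member -19.0 kcal/mol; the two differ by 2.0 kcal/mol, with the 4-(trifluoromethyl)phenyl member the lower.

The difference, the 3-chlorophenyl member's reaction energy less the 4-(trifluoromethyl)phenyl member's, is what a formal exchange would cost or give: the 3-chlorophenyl member's reaction forwards together with the 4-(trifluoromethyl)phenyl member's backwards.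

The step from electronic energy to free energy changes the reaction energy of the 4-(trifluoromethyl)phenyl member by +3.8 kcal/mol and that of the 3-chlorophenyl member by +3.6 kcal/mol; that takes the difference from +2.2 kcal/mol to +2.0 kcal/mol: a change of 0.2 kcal/mol.

For this class the count runs over 56 pairs, which draw on 53 reactions: one reaction energy shifts by 3.7 kcal/mol and a pair's difference by 0.3 kcal/mol (median sizes); in eight pairs out of ten the difference changes by 0.7 kcal/mol at most; of 30 pairs with a lower member in electronic energy, that member is still the lower in free energy in 29, the other one in none, and the call is too close in 1; this pair is part of that count.

If the pair is a new one of this class, the difference in free energy can be put equal to the one in electronic energy, a rule that is off by 0.7 kcal/mol or less eight times out of ten; the lower member stays the lower in 29 of 30 pairs that can be ranked; single reaction energies are shifted at least twice as much, 3.7 kcal/mol against 0.3 kcal/mol in the median; whether the harmonic treatment is right in itself, these counts do not say.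

For this pair the rule is off by 0.2 kcal/mol, a miss within the 0.7 kcal/mol that covers eight pairs in ten; in electronic energy as in free energy, the lower reaction energy belongs to the 4-(trifluoromethyl)phenyl member.

How often such an estimate holds was counted on some computed cases of the class; for further cases it may hold less often.

With the geometries unchanged, a better level, ωB97M-V/def2-TZVP, gives electronic reaction energies of -34.9 kcal/mol for the 4-(trifluoromethyl)phenyl member and -31.5 kcal/mol for the 3-chlorophenyl member.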